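`COc1cccc([C:7]([C:3](C)=[CH2:2])=[N+:9]=[N-:5])c1`

The bonds to make and break sit among C2, C3, C7, N9 and N5 in `COc1cccc([C:7]([C:3](C)=[CH2:2])=[N+:9]=[N-:5])c1>>COc1cccc([C:7]2=[C:3](C)[CH2:2][N:5]=[N:9]2)c1`. As drawn, from left to right, this step is a 1,5-electrocyclisation of a vinyldiazo compound to a 3H-pyrazole. On the left stands a diazo compound. Its diazo carbon, C7, carries a phenyl ring with a methoxy group meta to C7. C7 also carries C3, which bears a methyl group and is double-bonded to the methylene end C2. C7 is double-bonded to N9, drawn with a positive formal charge, and N9 is double-bonded to N5, drawn with a negative one. On the right stands a neutral five-membered ring made of C7, C3, C2, N5 and N9, with no formal charge on any atom. C2-N5 forms and closes that ring, and no bond breaks outright as drawn. C2-C3 drops to a single bond, and C3-C7 rises to a double bond. The double bond from the diazo carbon to the inner nitrogen is drawn single on the right. C2 is a ring methylene between C3 and N5, C3 bears the methyl group, and C7 bears the aryl ring. The geometries come from B3LYP-D3(BJ)/def2-SVP and stay the same at both levels; by reaction energy is meant the difference between the reactant and the product, each at its lowest located minimum; the comparison is of electronic energies in the gas phase. At B3LYP-D3(BJ)/def2-SVP this step's reaction energy is -11.1 kcal/mol; at ωB97M-V/def2-TZVP it is -16.6 kcal/mol: the reaction energy shifts by -5.5 kcal/mol. Over 97 counted steps of this class, the same change of level shifts the reaction energy by -6.7 kcal/mol in the median, by -7.8 kcal/mol to -5.7 kcal/mol in eight of ten; among those counted, this step lies over that span. For a further step of this class, take 6.7 kcal/mol off the value at B3LYP-D3(BJ)/def2-SVP, and the result estimates that step's reaction energy at ωB97M-V/def2-TZVP, give or take 1.1 kcal/mol (how far that span reaches from its median); the margin is on the shift between the two levels alone, not on how accurate either level is. Applied to this step, the rule turns -11.1 kcal/mol into -17.8 kcal/mol (less 6.7 kcal/mol); the value computed at ωB97M-V/def2-TZVP is -16.6 kcal/mol, 1.2 kcal/mol away, outside the margin.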